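How far has the new carbon-oxygen bond come when this step passes its saddle point? The drawn structures are where the answer starts: `N#CCC1(CC#N)CC[C:1](=[O+:4][O-:5])CC1>>N#CCC1(CC#N)CC[C:1]2(CC1)[O:4][O:5]2`. As drawn, from left to right, this step is a closure of a carbonyl oxide to a dioxirane.

Read the left side atom by atom. C1 is a member of a six-membered carbocycle, flanked by two ring methylene carbons, and it carries a double bond to O4. O4 bears the formal positive charge and O5, its terminal neighbour, the formal negative one. The ring carbon opposite C1 holds two cyanomethyl arms, and neither arm is bonded to a reacting atom. On the right, C1-O5 forms, a three-membered ring of C1, O4 and O5 closes, and C1-O4 drops to a single bond; both formal charges are gone. What has to be known, then? How long is the forming bond at the saddle point, how much bond order has it acquired, and what has become of the double bond? What happens to the charge on the two atoms that are joining?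

By bond order is meant the Wiberg bond order in the IAO basis, by charge the IAO charge, at B3LYP-D3(BJ)/def2-SVP. The saddle point has a single imaginary frequency of 458i cm-1. Along the path the optimised structures have C1-O5 measuring 2.02 Å at the transition state, then C1-O5 measuring 1.40 Å at the product end of the path. Distance is one measure; what do the bond orders say? The same saddle point has C1-O5 with a bond order of 0.35 at the transition state and C1-O4 with a bond order of 1.36. C1-O5 stands at 6% of its change in bond order, and the transition state is early. The path runs in one stage.

And the charges on the joining atoms? The calculation places a charge of 0.28 e on C1 at the reactant end of the path and a charge of 0.43 e on C1 at the transition state. For the other joining atom it places a charge of -0.45 e on O5 at the reactant end of the path and a charge of -0.44 e on O5 at the transition state.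

Only now comes the cost of reaching that point. Here the level is ωB97M-V/def2-TZVP//B3LYP-D3(BJ)/def2-SVP in the gas phase, energies are told in free energy (low modes after Grimme, 1 atm) and a barrier is measured from the minimum at the reactant end of the path, save where something else is named. How high is the climb, and how much does it depend on the method? Level after level on the same structures (the saddle point and the minima on both sides, from B3LYP-D3(BJ)/def2-SVP), the barrier in free energy (low modes after Grimme, 1 atm) above the minimum at the reactant end of the path in the gas phase reads 21.8 kcal/mol at B3LYP-D3(BJ)/def2-SVP, 20.7 kcal/mol at B3LYP-D3(BJ)/def2-TZVP, 21.4 kcal/mol at M06-2X/6-311+G(d,p), 23.1 kcal/mol at ωB97X-D/def2-SVP and 18.9 kcal/mol at ωB97M-V/def2-TZVP. Does a surrounding medium alter the barrier? The barrier, counted from the reactant at its lowest located minimum, moves by 0.7 kcal/mol on the way from the gas phase into the SMD (solvation model based on density) continuum model of acetonitrile, at B3LYP-D3(BJ)/def2-SVP, in electronic energy: the two values count as about the same. Where does the step end? The step closes with a reaction energy that comes to -25.5 kcal/mol in free energy (low modes after Grimme, 1 atm) between the minima at the two ends of the path at ωB97M-V/def2-TZVP//B3LYP-D3(BJ)/def2-SVP in the gas phase.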